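How far along its path does the saddle point of the step `C[N:8]([SiH3:9])[C:2](C1CCCC1)=[O:3]>>C/[N:8]=[C:2](\C1CCCC1)[O:3][SiH3:9]` lie, and where does that stand among the steps of its class?

At the reactant end of the path, before any bond has started to change, the molecule is `C[N:8]([SiH3:9])[C:2](C1CCCC1)=[O:3]`, an amide with a silyl group on its nitrogen. N8 carries three groups: a methyl group, the silyl group with Si9, and the carbonyl carbon C2. C2 carries O3 through a double bond as drawn, and it also carries a cyclopentyl group through a single bond. The cyclopentyl ring has five carbon atoms. Si9 carries three hydrogen atoms, and O3 has no further substituent at this end. The other end of the path is `C/[N:8]=[C:2](\C1CCCC1)[O:3][SiH3:9]`, an isomer of the reactant with the same atoms and the same groups. The step drawn here, read from left to right, is a 1,3-shift of a silyl group from nitrogen to oxygen.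

The drawn change runs through the chain N8, C2, O3, whose three atoms stay joined from one end of the path to the other. Si9 starts on N8 and finishes on O3. Two bonds are therefore drawn as changing partners at silicon: Si9-O3 forms, and Si9-N8 breaks. No other bond forms or breaks in this step. The chain itself is redrawn: N8-C2 rises to a double bond, and C2-O3 drops to a single bond. In the product, N8 carries the methyl group and is doubly bonded to C2, and it has lost its link to silicon. C2 carries the cyclopentyl group, as it did in the reactant, and is singly bonded to O3. O3 now carries the silyl group, so this oxygen has two single bonds, one to carbon and one to silicon. The three hydrogen atoms stay on Si9 throughout. The methyl group stays on N8, and the cyclopentyl group stays on C2. Neither of these two groups has a bond that is drawn as changing, yet each sits on an atom of the chain: the methyl group on the atom that gives up silicon, the cyclopentyl group on the central carbon.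

Counted from the minimum at the reactant end of the path, the energies are electronic, at B3LYP-D3(BJ)/def2-SVP in the gas phase; how far a bond has come is measured by the share made of its change in Wiberg bond order from end to end of the path. 13.4 kcal/mol up to the saddle point, +5.8 kcal/mol from end to end of the path. The saddle point has Si9-O3 at 1.93 Å (bond order 0.46) and Si9-N8 at 2.01 Å (bond order 0.47). The 162 steps of its class, computed alike, have a median of 52% for how far the two forming and breaking bonds have come at the saddle point, and eight of ten lie between 48% and 54%; here it is 52% on the mean: this step lies inside that span. Of these steps the half with a reaction energy of +4.6 kcal/mol or under has its saddle points at a median of 50%, the other half at 53%: 3 points apart, the less uphill half the less far along, but step by step the tie is weak (a correlation of +0.47 between reaction energy and progress; under +0.50): in this class the two halves do not part clearly; this step is of the more uphill half. Beside two other classes computed alike, from the most downhill on, each with its median reaction energy and the median of how far the bonds have come at its saddle points: 40 steps of the kind an addition of a singlet carbene to an alkene (cyclopropanation): -47.4 kcal/mol, 34%; 37 steps of the kind a [2+2] cycloaddition of two ketenes to a cyclobutane-1,3-dione: -27.5 kcal/mol, 39%; this step's own class, 162 steps: +4.6 kcal/mol, 52%. In this step's class the bonds have come within 4 points of the class's median in eight of ten or more of the steps: so much to allow for on a next step of the class.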